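A: The forecaster thought that the two sides of this step were nearly the same molecule.

B: Which two sides?

A: The step as drawn is `CC/[N:1]=[C:6](\C)[N:4](C)[C:2](=O)C(F)(F)F>>CC[N:1](/[C:6](C)=[N:4]/C)[C:2](=O)C(F)(F)F`.

B: What do we call it?

A: As drawn, from left to right, this step is a 1,3-shift of an acyl group between the two nitrogens of an amidine.

B: Then read me the drawing before anyone reasons about it.

A: On the left, N1 carries the ethyl group and is double-bonded to C6. N4 carries a methyl group and the acyl group, whose carbonyl carbon is C2. C6 stands between the two nitrogens and bears its own methyl group. On the right, the acyl group sits on the ethyl-bearing nitrogen. C2-N4 breaks and C2-N1 forms. C6-N1 drops to a single bond and N4-C6 rises to a double bond.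

B: How did the forecaster picture the passage of the acyl group?

A: The forecaster pictured C2 bridging N1 and N4 at the transition state. It reasoned that the lone pair of N1 would attack C2. It expected the trifluoromethyl group to make C2 a strong electrophile and so ease the addition.

B: And what would the passage cost?

A: The forecaster expected the barrier to pay for the bridged arrangement and for the loss of amide conjugation at N4. It judged the height from those costs and those aids together.

B: What shape did it assign to the saddle point?

A: The forecaster reasoned that the step should be close to thermoneutral because the two sides would differ only in which nitrogen carries the acyl group. It concluded that the transition state should be central. It expected the two partial bonds to C2 to be stretched and of similar length.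

B: Exactly equal?

A: It expected C2-N1 to be a touch longer because the acyl group would end up on the ethyl nitrogen.

B: Now the calculation. Is there a saddle point for this passage?

A: The calculation locates it with a single imaginary frequency of 157i cm-1. Of the stretching of the two forming and breaking bonds in the imaginary mode, C2-N1 makes up 75%. Of the stretching of the two forming and breaking bonds in the imaginary mode, C2-N4 makes up 25%.

B: Take the new bond.

A: The product has C2-N1 at 1.37 Å at the product end of the path. The saddle point has C2-N1 at 1.71 Å at the transition state. The forecast of 1.92 Å for C2-N1 was 0.21 Å too long.

B: And the bond that breaks?

A: The reactant has C2-N4 at 1.38 Å at the reactant end of the path. The optimised saddle point has C2-N4 at 1.59 Å at the transition state. The forecast of 1.90 Å for C2-N4 was 0.31 Å too long. C2-N4 at the transition state, 1.59 Å, is shorter than C2-N1, 1.71 Å.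

B: Lengths alone leave the position of the saddle point open. What do the bond orders say?

A: By bond order is meant the Wiberg bond order in the IAO basis, by charge the IAO charge, at B3LYP-D3(BJ)/def2-SVP. The saddle point has a C2-N1 bond order of 0.57 at the transition state and a C2-N4 bond order of 0.72. Inside the amidine, the computed structure has an N4-C6 bond order of 1.34 and a C6-N1 bond order of 1.47.

B: How far along the way is that?

A: C2-N1 has covered 47% of the way to its product bond order, and C2-N4 has covered 40% of the way to its product bond order. On average the two forming and breaking bonds stand at 43% of their change in bond order. The blind forecast that the transition state would be central holds: the saddle point is central.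

B: That leaves the energies. On what footing do they stand?

A: The level is ωB97M-V/def2-TZVP//B3LYP-D3(BJ)/def2-SVP in the gas phase and the energies are given in electronic energy, unless something else is named; a barrier is counted from the reactant at its lowest located minimum. For the two sides of the step, the calculation arrives at a reaction energy in electronic energy between the separate, relaxed molecules of the two sides at ωB97M-V/def2-TZVP//B3LYP-D3(BJ)/def2-SVP in the gas phase that comes to 0.0 kcal/mol.

B: And the climb to the saddle point?

A: The climb comes out as a 22.1 kcal/mol barrier in electronic energy above the reactant at its lowest located minimum at ωB97M-V/def2-TZVP//B3LYP-D3(BJ)/def2-SVP in the gas phase. The blind forecast of 28.0 kcal/mol for the barrier in electronic energy above the reactant at its lowest located minimum at ωB97M-V/def2-TZVP//B3LYP-D3(BJ)/def2-SVP in the gas phase was 5.9 kcal/mol too high.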